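The two reactants are `C[N:3]=[C:2]=O` and `C=[CH:9][O:1]C`. In the first, C2 stands between N3, which bears a methyl group, and a terminal oxygen, and is drawn with a double bond to each. In the second, O1 carries a methyl group on one side and the vinyl carbon C9 on the other; C9 holds one hydrogen and is doubly bonded to a methylene end. The product `C=[CH:9][N:3](C)[C:2](=O)[O:1]C` keeps the vinyl group and both methyl groups, but C9 is now attached to N3, and O1 is attached to C2.

Read from these drawings, C9-N3 forms, O1-C2 forms, and C9-O1 breaks. The bond N3-C2 drops to a single bond, while the carbonyl oxygen on C2 stays where it was. The vinyl group thus passes from oxygen to nitrogen while the methoxy group is handed to the central carbon. At the saddle point the reacting atoms O1, C2, N3 and C9 form a ring of four atoms.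

How high is the barrier of such an exchange, and by how much does the answer depend on the level chosen for the energy? A convention comes before any figure: the level is B3LYP-D3(BJ)/def2-SVP in the gas phase and the energies are given in electronic energy, unless something else is named; a barrier is counted from the separated molecules. The saddle point and the minima on both sides were optimised at that level, and each other level is a single point on those structures. On its own structures the calculation finds a barrier in electronic energy above the separated molecules at B3LYP-D3(BJ)/def2-SVP in the gas phase that comes to 50.6 kcal/mol.

The levels are taken in the sequence of their names, starting with the one that keeps the basis set of the optimisation. Here the single points yield a barrier in electronic energy above the separated molecules at B3LYP/def2-SVP//B3LYP-D3(BJ)/def2-SVP in the gas phase that comes to 55.5 kcal/mol; going from B3LYP-D3(BJ)/def2-SVP to B3LYP/def2-SVP//B3LYP-D3(BJ)/def2-SVP, in electronic energy in the gas phase, raises the barrier, counted from the separated molecules, by 4.9 kcal/mol. Next come the two levels with the other basis set. One of them returns a barrier in electronic energy above the separated molecules at M06-2X/def2-TZVP//B3LYP-D3(BJ)/def2-SVP in the gas phase that comes to 55.2 kcal/mol, and going from B3LYP-D3(BJ)/def2-SVP to M06-2X/def2-TZVP//B3LYP-D3(BJ)/def2-SVP, in electronic energy in the gas phase, raises the barrier, counted from the separated molecules, by 4.6 kcal/mol. What remains is a barrier in electronic energy above the separated molecules at ωB97M-V/def2-TZVP//B3LYP-D3(BJ)/def2-SVP in the gas phase that comes to 52.7 kcal/mol. Against the level of the optimisation, going from B3LYP-D3(BJ)/def2-SVP to ωB97M-V/def2-TZVP//B3LYP-D3(BJ)/def2-SVP, in electronic energy in the gas phase, raises the barrier, counted from the separated molecules, by 2.1 kcal/mol.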